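`C[S:9]Cc1ccccc1F.C[CH2:1][Br:3]`

Let us begin with what sits around the reacting atoms. S9 carries a methyl group and a benzyl group, and the ring of that benzyl group has a fluorine ortho to its methylene. C1 is a methylene carbon of an ethyl group: it carries a methyl group, two hydrogens and Br3. We write the step on the board as `C[S:9]Cc1ccccc1F.C[CH2:1][Br:3]>>C[S@@+:9](Cc1ccccc1F)[CH2:1]C.[Br-:3]`. As drawn, from left to right, this step is a bimolecular alkylation of a sulfide by an alkyl halide to a sulfonium salt. Two bonds change: S9-C1 forms and C1-Br3 breaks.

Before we touch the path, what would one expect from these structures? The forecaster thought S9 a soft, polarizable nucleophile with readily available lone pairs. It reasoned that the ortho fluorine would reduce that nucleophilicity only slightly. Bromide was expected to be a good leaving group, and backside attack at C1 was expected to be open. From these points the forecaster guessed a figure for the barrier. The forecaster pictured a single transition state with both bonds partly made and partly broken, so it expected a path in one stage. It reasoned that charge separation would develop along the step and that the polar medium would stabilise it. The forecaster judged that the transition state would be central. It argued that the bond to a leaving group would be substantially stretched by the time the nucleophile had made much progress, so it concluded that C1-Br3 would change before S9-C1.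

Now we walk the path from the reactant end. What follows is electronic energy at B3LYP-D3(BJ)/ma-def2-SVP (with p functions on hydrogen) in a conductor-like polarizable continuum model of acetonitrile wherever nothing else is named, with each barrier counted from the complex of the two partners; the geometries were optimised in that medium too. The charges are IAO charges and the bond orders are of Wiberg's kind, in the IAO basis.

At C1 we watch S9 and Br3: 26% into the stretch of the path in which the bonds change, the electronic energy at B3LYP-D3(BJ)/ma-def2-SVP (with p functions on hydrogen) in a conductor-like polarizable continuum model of acetonitrile stands at 13.2 kcal/mol above the complex of the two partners; S9-C1 is 2.75 Å long (bond order 0.15), C1-Br3 is 2.35 Å long (0.69).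

Where does the transition state lie? The transition state lies at 49% of the stretch of the path in which the bonds change. The blind forecast that the transition state would be central holds: judged by how far the bond changes have come, the transition state is central.

How high is that saddle point? The calculation gives a barrier in electronic energy above the complex of the two partners at B3LYP-D3(BJ)/ma-def2-SVP (with p functions on hydrogen) in a conductor-like polarizable continuum model of acetonitrile that comes to 16.9 kcal/mol. Beside it stands a barrier in electronic energy above the complex of the two partners at ωB97M-V/def2-TZVP//B3LYP-D3(BJ)/ma-def2-SVP (with p functions on hydrogen) in a conductor-like polarizable continuum model of acetonitrile that comes to 22.9 kcal/mol. On the height of the climb, the blind forecast of 22.0 kcal/mol for the barrier in electronic energy above the complex of the two partners at B3LYP-D3(BJ)/ma-def2-SVP (with p functions on hydrogen) in a conductor-like polarizable continuum model of acetonitrile lies 5.1 kcal/mol over the calculated value.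

The blind forecast that the path would run in one stage holds: the path runs in one stage. Turning to the sequence of the two bonds, the forecast that C1-Br3 would change before S9-C1 along the path has the numbers leaning in its favour: they put C1-Br3 ahead, though not by enough on every measure for a firm call.

Once more we watch S9 and Br3 at C1: 97% into the stretch of the path in which the bonds change, the electronic energy at B3LYP-D3(BJ)/ma-def2-SVP (with p functions on hydrogen) in a conductor-like polarizable continuum model of acetonitrile stands at 2.9 kcal/mol above the complex of the two partners; S9-C1 is 1.97 Å long (bond order 0.88), C1-Br3 is 3.03 Å long (0.05).

The point at 97% of that stretch is not the path's end: its energy stands 10.7 kcal/mol above the minimum at the product end of the path. The calculation finds a reaction energy in electronic energy between the minima at the two ends of the path at B3LYP-D3(BJ)/ma-def2-SVP (with p functions on hydrogen) in a conductor-like polarizable continuum model of acetonitrile that comes to -7.8 kcal/mol.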